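Which groups sit on or next to the reacting atoms? The step as drawn is `COc1ccc([C:9]2=[C:6](C#N)[C@@H:5]3O[C@H:3]2[CH:4]=[CH:7]3)cc1>>COc1ccc(-[c:9]2[c:6](C#N)[cH:5]o[cH:3]2)cc1.[CH:7]#[CH:4]`. As drawn, from left to right, this step is a retro-Diels-Alder loss of an alkyne from a 7-oxanorbornadiene to a furan.

C9 bears a phenyl ring, and that ring carries a methoxy group para to its link with C9. C6, the double-bond partner of C9, bears a cyano group. C5 stands next to C6, and C3 stands next to C9. Each of these two carbons bears one hydrogen and is bonded to the bridging oxygen. C4 and C7 bear one hydrogen each and no other substituent.

What is the reactant as a whole? The reactant, `COc1ccc(C2=C(C#N)[C@H]3C=C[C@@H]2O3)cc1`, is a bicycle: a six-membered ring of carbon atoms spanned by one oxygen atom. That oxygen belongs to both of its five-membered rings. Outside the phenyl ring and the cyano group it holds two carbon-carbon double bonds, one substituted on both its carbons and one unsubstituted.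

Which bonds break? C5-C7 breaks, and C3-C4 breaks. Each of the two runs from a carbon bonded to the oxygen to a carbon of the unsubstituted double bond. No pair of atoms that stand apart in the reactant becomes bonded, and one molecule goes to two.

What becomes of the bonds that remain? C5-C6 rises to a double bond. C9-C3 rises to a double bond. C6-C9 drops to a single bond. C4-C7, a double bond in the reactant, is the triple bond of the departing fragment, `C#C`.

What is left behind? The oxygen keeps its bonds to C3 and C5, and the five-membered ring that holds C9 and C6 remains as the furan `COc1ccc(-[c:9]2[cH:3]o[cH:5][c:6]2C#N)cc1`. In that product, C3 and C5 flank the oxygen and each bears its hydrogen. C9 keeps the phenyl ring with its methoxy group, and C6 keeps the cyano group, so the two groups stand on neighbouring ring carbons.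

A bond's progress is the share made of its change in Wiberg bond order from end to end of the path; the energies, electronic, in the gas phase, at B3LYP-D3(BJ)/def2-SVP, count from the minimum at the reactant end of the path.

This step's barrier is 40.4 kcal/mol and its reaction energy +15.5 kcal/mol.

At the saddle point C5-C7 measures 2.16 Å (bond order 0.38) and C3-C4 measures 2.19 Å (bond order 0.37).

The 90 steps of its class, computed alike, have a median of 60% for how far the two breaking bonds have come at the saddle point, and eight of ten lie between 59% and 62%; here it is 61% on the mean: this step lies at the upper edge of that span, within a point of its end.

Up to a reaction energy of +11.2 kcal/mol, their median, these steps make up the less uphill half, with saddle points at a median of 60%; the other half at 61%: within a point of each other: in this class the two halves do not part; this step is of the more uphill half.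

Beside two other classes computed alike, from the most downhill on, each with its median reaction energy and the median of how far the bonds have come at its saddle points: a 1,3-dipolar cycloaddition of an azide to an alkyne, 145 steps: -66.6 kcal/mol, 22%; a Claisen-type [3,3]-sigmatropic rearrangement of an allyl vinyl or allyl aryl ether, sulfide or amine, 2,117 steps: -16.3 kcal/mol, 44%; this step's class, 90 steps: +11.2 kcal/mol, 60%.

In this step's class the bonds have come within 2 points of the class's median in eight of ten or more of the steps: so much to allow for on a next step of the class.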